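`C/[N:6]=[CH:4]/[CH:1]=[C:9](/c1cccc([N+](=O)[O-])c1)[CH3:8]>>C[NH:6]/[CH:4]=[CH:1]\[C:9](c1cccc([N+](=O)[O-])c1)=[CH2:8]`

`C/[N:6]=[CH:4]/[CH:1]=[C:9](/c1cccc(Cl)c1)[CH3:8]>>C[NH:6]/[CH:4]=[CH:1]\[C:9](c1cccc(Cl)c1)=[CH2:8]`

One class holds both reactions shown: taken from left to right as drawn, either one is a [1,5] sigmatropic shift of hydrogen from a methyl group, cis to the imine carbon and facing the lone pair of nitrogen, to the nitrogen of a 1-azadiene, giving a dienamine.

The 3-nitrophenyl member and the 3-chlorophenyl member share one chain of five atoms, C8, C9, C1, C4 and N6, with a methyl group on N6 and a substituted phenyl ring on C9. On the left-hand side of each stands the azadiene, where C8 is a methyl group carrying H8 and N6 is an imine nitrogen. On the right-hand side stands the dienamine, where C8 is a methylene end and N6 is an amine nitrogen. The bookkeeping is identical for both members. The right-hand side has a new bond, H8-N6, and H8-C8 is gone. C8-C9 and C1-C4 are single bonds on the left-hand side and double bonds on the right-hand side. C9-C1 and C4-N6 are double bonds on the left-hand side and single bonds on the right-hand side. One group is changed from member to member: the group on C9, which is 3-nitrophenyl in the one and 3-chlorophenyl in the other. On each side, that ring is bonded directly to C9, an atom whose bonds change. The part that differs, the nitro group or the chlorine, stands on the ring itself, at position three, counting from the ring carbon bonded to C9.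

The four numbers rest on the structures optimised at B3LYP-D3(BJ)/def2-SVP; two reaction energies within 1.0 kcal/mol of each other are too close to call; otherwise the more negative one is named as the lower; the four reaction energies are electronic energies, computed for the gas phase; either member's reaction energy is a difference between the reactant and the product, each at its lowest located minimum: right-hand side less left-hand side.

The reaction energies at M06-2X/def2-TZVP are 0.8 kcal/mol (the 3-nitrophenyl member) and 3.6 kcal/mol (the 3-chlorophenyl member), so that the 3-nitrophenyl member lies 2.8 kcal/mol lower.

At ωB97M-V/def2-TZVP the reaction energy of the 3-nitrophenyl member is 1.7 kcal/mol and that of the 3-chlorophenyl member 4.1 kcal/mol; the two differ by 2.4 kcal/mol, with the 3-nitrophenyl member the lower.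

The difference, the 3-chlorophenyl member's reaction energy less the 3-nitrophenyl member's, is itself a reaction energy: that of a formal exchange, the 3-chlorophenyl member's reaction run forwards and the 3-nitrophenyl member's run backwards.

As the level changes, the 3-nitrophenyl member's reaction energy shifts by +0.9 kcal/mol, the 3-chlorophenyl member's by +0.5 kcal/mol; with its sign, the difference is +2.8 kcal/mol before and +2.4 kcal/mol after the change, 0.4 kcal/mol apart.

In this class, where 163 pairs of 135 reactions are counted, the median sizes are 1.0 kcal/mol for the shift of a reaction energy and 0.3 kcal/mol for the change of a difference; in eight pairs out of ten the change stays at 0.6 kcal/mol or less; a lower member is named at M06-2X/def2-TZVP in 125 pairs; at ωB97M-V/def2-TZVP that member stays lower in 117, gives way in none, and the call is too close in 8; this pair was itself counted for the class.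

Looking ahead to the next pair of this class, the difference at M06-2X/def2-TZVP serves as the estimate at ωB97M-V/def2-TZVP, to within 0.6 kcal/mol eight times out of ten; the lower member stays the lower in 117 of 125 pairs that can be ranked; one reaction energy alone shifts by 1.0 kcal/mol in the median, at least double the 0.3 kcal/mol of a difference; what is measured is the change of level, not the error of either level.

This pair: a change of 0.4 kcal/mol in the difference, within the 0.6 kcal/mol that covers eight pairs in ten; the ranking is the same both times: the 3-nitrophenyl member lies lower at M06-2X/def2-TZVP and at ωB97M-V/def2-TZVP.

How often such an estimate holds was counted on some computed cases of the class; for further cases it may hold less often.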